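Notes to self, the groups on and next to the reacting atoms, read straight off the drawing: `CO[c:9]1[cH:7][cH:6]oc(=O)[cH:1]1.CO[C:5]#[C:4]C>>CO[C:9]1=[CH:7][C@@H:6]2OC(=O)[C@H:1]1[C:4](C)=[C:5]2OC`. As drawn, from left to right, this step is a Diels-Alder reaction of a 2-pyrone with an alkyne.

The pyrone is `CO[c:9]1[cH:7][cH:6]oc(=O)[cH:1]1`, a six-membered ring of five carbons and one oxygen. C1 is a ring CH; on one side it has the ring carbonyl carbon, on the other C9, which carries the methoxy group. C6 is also a ring CH and is bonded directly to the ring oxygen. Between C9 and C6 stands C7, which carries only its hydrogen. The four-carbon stretch C1, C9, C7, C6 therefore has one end beside the carbonyl and the other end on the ring oxygen.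

The alkyne is `CO[C:5]#[C:4]C`, and its two ends differ: C5 carries a methoxy group, C4 a methyl group. Neither end has a hydrogen.

The labels fix the pairing: C1 meets C4, the methyl end, and C6 meets C5, the methoxy end. C1-C4 forms and C6-C5 forms, so two new carbon-carbon bonds appear, and nothing leaves either molecule. Written with localised bonds, the pyrone ring has its double bonds at C1-C9 and C7-C6. Each of these drops to a single bond, and C9-C7 rises to a double bond. C4-C5, a triple bond in the alkyne, is a double bond in the product.

That product, `CO[C:9]1=[CH:7][C@@H:6]2OC(=O)[C@H:1]1[C:4](C)=[C:5]2OC`, is a bicycle. Its bridgeheads C1 and C6 are each a CH, and three two-atom bridges join them: C9-C7, with the methoxy group still on C9; C4-C5, carrying the methyl and the methoxy group; and the intact ester link of carbonyl carbon and ring oxygen.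

In this class two molecules meet at the saddle point; level, geometries and harmonic frequencies: B3LYP-D3(BJ)/def2-SVP; ideal gases, 298.15 K, 1 atm each; barriers count from the separated molecules. Added here are the changes in zero-point energy and thermal enthalpy and the entropy term, which is minus the temperature times the change in entropy. 22.0 kcal/mol in electronic energy, 36.0 kcal/mol in free energy: a correction of +14.0 kcal/mol. By itself the entropy term is +14.0 kcal/mol: two molecules that moved freely are one unit at the saddle point, and that motion is now vibration. 157 reactions counted for the class: a median correction of +13.5 kcal/mol, four in five between +12.4 kcal/mol and +14.8 kcal/mol; here it lies inside that range. For a further reaction of the class: its electronic barrier plus 13.5 kcal/mol, margin 1.3 kcal/mol: enough in at least four of five counted reactions. Here: 22.0 kcal/mol plus 13.5 kcal/mol makes 35.5 kcal/mol, against 36.0 kcal/mol computed: 0.5 kcal/mol apart, inside the margin.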